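Student: If I quote a barrier for this rearrangement, how far does the number depend on the level at which it is evaluated?

Start with the structures. In `CC(C)[N:6](N)[O:9][CH:4](C)C` the nitrogen N6 carries an isopropyl group, an amino group and the oxygen O9. O9 in turn is bonded to C4, the central carbon of a second isopropyl group, which bears two methyl groups and one hydrogen. In the product `CC(C)[N+:6](N)([O-:9])[CH:4](C)C` that same carbon sits on N6, which now has four substituents and a formal positive charge, and O9 is bonded to N6 alone and has a formal negative charge. Two bonds change in the step: C4-O9 breaks and C4-N6 forms. The isopropyl carbon passes from the oxygen to the neighbouring nitrogen.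

The saddle point and the minima on both sides were optimised at B3LYP-D3(BJ)/def2-SVP in the gas phase. The two other levels are single points on those geometries. What does going to each of them do to the barrier, and how high is the barrier at each?

One convention is needed for that: unless something else is named, an energy here is an electronic energy at B3LYP-D3(BJ)/def2-SVP in the gas phase, and a barrier is counted from the minimum at the reactant end of the path.

Take the shifts in turn, one level after the other. According to the calculation, in electronic energy in the gas phase, the change from B3LYP-D3(BJ)/def2-SVP to M06-2X/def2-TZVP//B3LYP-D3(BJ)/def2-SVP raises the barrier, counted from the minimum at the reactant end of the path, by 1.9 kcal/mol. For the remaining level, in electronic energy in the gas phase, the change from B3LYP-D3(BJ)/def2-SVP to ωB97M-V/def2-TZVP//B3LYP-D3(BJ)/def2-SVP moves the barrier, counted from the minimum at the reactant end of the path, by 0.5 kcal/mol, which counts as about the same.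

Now the heights themselves, in the same order of levels. For the passage of C4 from O9 to N6, the barrier in electronic energy above the minimum at the reactant end of the path in the gas phase, always with the saddle point and the minima on both sides as optimised at B3LYP-D3(BJ)/def2-SVP, comes to 75.0 kcal/mol at B3LYP-D3(BJ)/def2-SVP, 76.9 kcal/mol at M06-2X/def2-TZVP and 74.4 kcal/mol at ωB97M-V/def2-TZVP.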